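`c1ccc([C:4](c2ccccn2)=[O+:8][O-:2])nc1.[NH3:7]`

What does ammonia do to this molecule with its two pyridine rings, and what does the step come to in energy?

Start at the carbon that reacts, C4: two pyridine rings sit on it, each joined through the ring carbon next to the ring nitrogen, and next to C4 stands the oxygen O8, which carries O2. The reaction as drawn is `c1ccc([C:4](c2ccccn2)=[O+:8][O-:2])nc1.[NH3:7]>>c1ccc([C:4](c2ccccn2)([O:8][OH:2])[NH2:7])nc1`. The step drawn here, read from left to right, is an addition of an N-H bond across a carbonyl oxide.

On the left stand two molecules. One is the carbonyl oxide: C4 is double-bonded to O8, O8 is singly bonded to O2, O8 bears a formal positive charge and O2 a formal negative one. The other is ammonia, whose nitrogen N7 holds three hydrogens, one of them H7. On the right stands one molecule, with both formal charges gone: C4 now carries an amino group built on N7 and a hydroperoxy group in which O8 is joined to O2 and O2 to the former H7. Two bonds are new on the product side: C4-N7 forms between the carbon of the carbonyl oxide and the nitrogen of ammonia, and O2-H7 forms at the oxygen that held the negative charge. One drawn bond is gone: N7-H7 breaks, leaving N7 with two hydrogens. C4-O8 drops to a single bond. C4 has three bonded neighbours on the left and four on the right.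

Geometries, harmonic frequencies and energies are all computed at B3LYP-D3(BJ)/def2-SVP in the gas phase; the class is one in which two molecules become one; each reaction energy is the difference between the separate, relaxed molecules of the two sides: what the product side has, less what the reactant side has; free energies are for ideal gases at 298.15 K, each species at 1 atm; the entropy term of a correction is minus that temperature times the change of entropy, so a loss of entropy gives it a plus sign. The correction of this step is +14.9 kcal/mol: its reaction energy is -48.7 kcal/mol in electronic energy and -33.8 kcal/mol in free energy. By itself the entropy term is +11.8 kcal/mol: of two molecules' translation and rotation only one molecule's is left in the product; the rest of the correction, +3.1 kcal/mol, is zero-point energy and thermal enthalpy. Leaving the class aside and counting all 30,148 computed steps in which two molecules become one, none larger than 28 non-hydrogen atoms, the corrections have +18.1 kcal/mol as their median, and four in five of them lie from +16.0 kcal/mol to +19.8 kcal/mol; a step of an unknown class can go by the rule by the count of molecules: add 18.1 kcal/mol to its electronic reaction energy, with a margin of 2.1 kcal/mol. That margin comes from the classes counted, most of them cycloadditions, and does not hold for every class: many steps that join two molecules add only about 15 kcal/mol. Counting this class alone, 41 steps give a median correction of +15.8 kcal/mol, four in five between +13.9 kcal/mol and +17.2 kcal/mol; this step lies inside that range. On a further step of the class the estimate of the reaction energy in free energy is its electronic reaction energy plus 15.8 kcal/mol, with a margin of 1.9 kcal/mol, and at least four in five of the counted corrections lie that near the median; both margins are on the correction between the two kinds of energy, neither on the level's own error. Worked on this step, the rule by the count of molecules gives -30.6 kcal/mol; the calculation has -33.8 kcal/mol; the two lie 3.2 kcal/mol apart, outside the count's margin of 2.1 kcal/mol. With the class's median instead, -48.7 kcal/mol plus 15.8 kcal/mol makes -32.9 kcal/mol, 0.9 kcal/mol away from the computed -33.8 kcal/mol, inside the class's margin of 1.9 kcal/mol; the nearer estimate is the class's.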